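`C[N-:7][N+:2]#[C:9]c1cccc(C#N)c1.FC(F)(F)[N:3]=[CH2:4]`

Both reactions use the same partner, `FC(F)(F)[N:3]=[CH2:4]`, and the same chain of three reacting atoms, N7, N2 and C9, with a methyl group on N7. The 3-cyanophenyl member runs as `C[N-:7][N+:2]#[C:9]c1cccc(C#N)c1.FC(F)(F)[N:3]=[CH2:4]>>C[N:7]1[N:2]=[C:9](c2cccc(C#N)c2)[N:3](C(F)(F)F)[CH2:4]1`, and the cyclopropyl member starts from `C[N-:7][N+:2]#[C:9]C1CC1`. In each drawing, C9-N3 forms, N7-C4 forms, N2-C9 drops from a triple to a double bond, and N3-C4 drops to a single bond. A ring of five atoms closes.

The one change is the group on C9: a benzene ring carrying a cyano group in one member, a cyclopropyl group in the other. As someone who makes rings like this, I note that the swap sits directly on a reacting atom. C9 is one end of a new bond. What does the swap do to the barrier? Does C9-N3 look different at the transition state? And what about N7-C4, at the other end of the chain?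

Unless the sentence names something else, read every energy as electronic energy at ωB97M-V/def2-TZVP on geometries from B3LYP-D3(BJ)/def2-SVP in the gas phase and every barrier as measured from the complex of the two partners. In the calculation, going from the cyclopropyl member to the 3-cyanophenyl member raises the barrier in electronic energy above the complex of the two partners at ωB97M-V/def2-TZVP//B3LYP-D3(BJ)/def2-SVP in the gas phase by 1.4 kcal/mol, from 2.3 kcal/mol to 3.7 kcal/mol.

Now to the transition state of each member. The changed group sits on C9, and the bond to ask about is C9-N3. Here C9-N3 at the transition state of the cyclopropyl member, 2.43 Å, is longer than that bond at the transition state of the 3-cyanophenyl member, 2.39 Å. The other new bond is N7-C4, and N7-C4 at the transition state of the cyclopropyl member, 2.17 Å, and that bond at the transition state of the 3-cyanophenyl member, 2.16 Å, are about the same. Within each member, C9-N3 at the transition state of the cyclopropyl member, 2.43 Å, is longer than N7-C4, 2.17 Å, and N7-C4 at the transition state of the 3-cyanophenyl member, 2.16 Å, is shorter than C9-N3, 2.39 Å.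

Lengths are one measure, and bond orders are another: bond orders are Wiberg bond orders in the IAO basis, at B3LYP-D3(BJ)/def2-SVP. How far has each bond come? At the changed carbon, C9-N3 stands at 11% of its change in bond order at the transition state of the cyclopropyl member, and C9-N3 stands at 16% of its change in bond order at the transition state of the 3-cyanophenyl member. For the bond at the other end of the chain, the share of its change in bond order that N7-C4 has made at the transition state of the cyclopropyl member, 22%, is smaller than that at the transition state of the 3-cyanophenyl member, 29%. On position along the path, the transition state is early in both members.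

Where does the step end? Comparing the two products, the reaction energy in electronic energy between the minima at the two ends of the path at ωB97M-V/def2-TZVP//B3LYP-D3(BJ)/def2-SVP in the gas phase for the 3-cyanophenyl member, -58.6 kcal/mol, is higher than that for the cyclopropyl member, -61.5 kcal/mol.

The calculation also has a barrier of 1.6 kcal/mol in electronic energy above the complex of the two partners at B3LYP-D3(BJ)/def2-SVP in the gas phase for the cyclopropyl member. Beside it stands a barrier of 3.5 kcal/mol in electronic energy above the complex of the two partners at B3LYP-D3(BJ)/def2-SVP in the gas phase for the 3-cyanophenyl member.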